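The question: which bonds are new on the product side of this step, which bonds change their order, and what becomes of the formal charges? In `CC(C)C/[N:7]=[C:3](\C)[N-:5][N+:9]#[C:4]C>>CC(C)C[n:7]1[c:4](C)[n:9][n:5][c:3]1C`, methyl groups sit on C3 and C4, and an isobutyl group sits on N7. As drawn, from left to right, this step is a ring closure of an N-imidoyl nitrile imine to a 4H-1,2,4-triazole.

The left side is one open-chain molecule. Its nitrile imine unit ends in C4 at one side and N5 at the other, with a formal positive charge on N9 and a formal negative charge on N5. The imidoyl carbon C3 stands on N5, and N7 is the imine nitrogen of that imidoyl part. The right side is also one molecule, and it is neutral, with a formal charge on none of its atoms. It holds a five-membered ring. The ring atoms, in order, are N7, C4, N9, N5 and C3. The one new bond is C4-N7, which joins the nitrile carbon to the imine nitrogen and closes the ring. No drawn bond breaks. The other changes on the drawing are changes of bond order, read from one Kekulé form of the ring. C4-N9 is a triple bond on the left and a double bond on the right. C3-N7 drops to a single bond. N5-C3 rises to a double bond.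

Both reaction energies are taken between the reactant and the product, each at its lowest located minimum, the reactant side's energy being taken off the product side's; geometries, harmonic frequencies and energies are all computed at B3LYP-D3(BJ)/def2-SVP in the gas phase; the class is one in which one molecule becomes another; 298.15 K, every species an ideal gas at 1 atm. This step's reaction energy: -57.4 kcal/mol in electronic energy, -51.3 kcal/mol in free energy; the correction is +6.1 kcal/mol. Zero-point energy and thermal enthalpy give +1.8 kcal/mol of the correction, the entropy term +4.3 kcal/mol. Over all 14,077 computed steps in which one molecule becomes another, whatever their class, none larger than 26 non-hydrogen atoms, the corrections centre on a median of 0.0 kcal/mol, with four in five between -1.7 kcal/mol and +2.8 kcal/mol; for any such step of a class not counted here the electronic reaction energy stands as the estimate; margin 2.8 kcal/mol. Set apart as this class, 33 counted steps show a median correction of +4.6 kcal/mol, with +4.1 kcal/mol to +6.1 kcal/mol for four in five; this step lies at the upper end of that range. Knowing the class sharpens the estimate: add 4.6 kcal/mol to the electronic reaction energy of a further step to reach the one in free energy, margin 1.5 kcal/mol (how far that range reaches from its median); it is the correction's spread that the margin measures: how accurate the reaction energy is at this level is another matter. Here the rule by the count of molecules leaves -57.4 kcal/mol as it stands, and the calculation gives -51.3 kcal/mol: a gap of 6.1 kcal/mol, outside that rule's margin of 2.8 kcal/mol. With the class's median instead, -57.4 kcal/mol plus 4.6 kcal/mol makes -52.8 kcal/mol, 1.5 kcal/mol away from the computed -51.3 kcal/mol, inside the class's margin of 1.5 kcal/mol; the nearer estimate is the class's.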